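Let us start at the reactant end of the path, with every bond still as drawn. You have `C[C:9](=[C:5](C)C)[NH:3][C:7](=O)O`. Look at what is joined to what. N3 carries a hydrogen and links two carbons: C9, which belongs to the carbon-carbon double bond, and C7, the carbon of the carboxyl group. C9 is doubly bonded to C5, and C5 bears two methyl groups. C9 bears one methyl group.

Now look at the product, `[H]/[N:3]=[C:9](/C)[C:5](C)(C)[C:7](=O)O`. Where has the carboxyl group gone? It now stands on C5. So the drawing tells you what has to happen. C7-C5 forms. N3-C7 breaks. N3-C9 rises to a double bond. C9-C5 drops to a single bond. The carboxyl carbon travels from the nitrogen end of a chain of three atoms to its carbon end, and the double bond shifts the opposite way.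

Which atoms take part? N3, C9, C5 and C7, and at the transition state they form a ring of four atoms.

That leaves you with questions that the drawings cannot settle. Does C7 let go of the nitrogen and take hold of C5 in one motion, or one after the other? Where on the path does the transition state lie? And how high is the barrier?

Two conventions, then we walk. On the bonding side, charges are IAO charges and bond orders are Wiberg bond orders in the IAO basis. On the energy side, energies are given in electronic energy at B3LYP-D3(BJ)/def2-SVP in the gas phase, unless something else is named, and a barrier is counted from the minimum at the reactant end of the path.

Take a point at the very start of the stretch and look at the two bonds to C7, the old one to nitrogen and the one to come. There, 1% into the stretch of the path in which the bonds change, the electronic energy at B3LYP-D3(BJ)/def2-SVP in the gas phase stands at 30.6 kcal/mol above the minimum at the reactant end of the path; C7-C5 is 2.72 Å long (bond order 0.02), N3-C7 is 1.41 Å long (1.04).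

What do you watch next? Keep your eye on the same two distances and on their bond orders, and move on toward the middle of the stretch. At that next stop, 49% into that stretch the energy stands at 83.0 kcal/mol; C7-C5 is 2.28 Å long (bond order 0.16), N3-C7 is 1.89 Å long (0.47).

Set the two pairs of values side by side yourself and see what each bond has done.

Where is the top? In the calculation, the transition state lies at 57% of the stretch of the path in which the bonds change.

How high is it? For this migration the path itself has a barrier of 85.4 kcal/mol in electronic energy above the minimum at the reactant end of the path at B3LYP-D3(BJ)/def2-SVP in the gas phase. A single-point energy on the same geometries yields a barrier of 85.5 kcal/mol in electronic energy above the minimum at the reactant end of the path at ωB97M-V/def2-TZVP//B3LYP-D3(BJ)/def2-SVP in the gas phase.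

Now back to the question about the two bonds at C7. Do they change as one? As for the sequence, along the path C7-C5 lags behind N3-C7.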